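`C[C@H:3]1[CH:9]=[CH:5][CH2:1][N:6]=[N:2]1>>C/[CH:3]=[CH:9]\[CH:5]=[CH2:1].[N:6]#[N:2]`

`CC(C)(C)[C@@H:3]1[CH:9]=[CH:5][CH2:1][N:6]=[N:2]1>>CC(C)(C)/[CH:3]=[CH:9]\[CH:5]=[CH2:1].[N:6]#[N:2]`

As drawn, from left to right, either reaction is a retro-Diels-Alder loss of dinitrogen from a 3,6-dihydropyridazine to a diene.

The ring is the same in both reactions. Each starting molecule is a six-membered ring of four carbons and two nitrogens, with the nitrogens side by side. Going round it, N2 is double-bonded to N6, N6 is joined to C1, C1 to C5, C5 is double-bonded to C9, C9 is joined to C3, and C3 is joined to N2. C1 is a plain methylene carbon. Two ring bonds break, C3-N2 and C1-N6. No new bond forms. Within the carbon chain, C3-C9 rises to a double bond, C5-C1 rises to a double bond and C9-C5 drops to a single bond, while N6-N2 rises to a triple bond. One thing differs between the two reactions, the group on C3: the methyl member has a methyl group there, the tert-butyl member a tert-butyl group. C3 also carries one hydrogen. C3 is one end of the breaking C3-N2 bond, so the group sits directly on a reacting atom. The products are dinitrogen, made of N2 and N6, and an open-chain diene with C1 as its methylene end and C3 as its other end, bearing the group, drawn cis across C3-C9.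

The numbers compared are electronic energies at B3LYP-D3(BJ)/def2-SVP; a barrier means, for both members, the height above the reactant at its lowest located minimum; a gap is called only where it is larger than 1.0 kcal/mol; the geometries come from the gas phase for both media. In the gas phase the calculation gives 11.9 kcal/mol for the methyl member and 16.4 kcal/mol for the tert-butyl member; the methyl member's is the lower by 4.5 kcal/mol. In a conductor-like polarizable continuum model of acetonitrile the barrier is 14.1 kcal/mol for the methyl member and 18.7 kcal/mol for the tert-butyl member: the methyl member has the lower barrier, by 4.6 kcal/mol. The methyl member's barrier moves by +2.2 kcal/mol from the gas phase to the conductor-like model of acetonitrile, the tert-butyl member's by +2.3 kcal/mol; the tert-butyl member's barrier less the methyl member's makes a gap of +4.5 kcal/mol before the change and of +4.6 kcal/mol after, a move of 0.1 kcal/mol. Taking the counted pairs of the class together, 315 pairs of 253 reactions, 1.9 kcal/mol is the median size of a barrier's move and 0.4 kcal/mol that of a gap's; eight of ten gaps move by 0.8 kcal/mol or less; of the 144 pairs with a called gap in the gas phase the order is the same in the conductor-like model of acetonitrile for 124, the other way round for 1 and too close to call for 19; the class's count takes in this pair too. For a further pair of this class, the estimate of the gap in the conductor-like model of acetonitrile is the gap in the gas phase, to within 0.8 kcal/mol in eight cases of ten; the barriers themselves move at least twice as far: 1.9 kcal/mol in the median against 0.4 kcal/mol; how true the continuum model is lies outside these numbers. This pair's gap moves by 0.1 kcal/mol, within the allowance of 0.8 kcal/mol; the methyl member has the lower barrier in the gas phase and in the conductor-like model of acetonitrile alike: the order holds.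

How often such an estimate holds was counted on some computed cases of the class; for further cases it may hold less often.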